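`C[C@H:3]1[O:4][C:9](=O)[CH2:1][CH:5]=[C:6]1C(=O)C(F)(F)F>>C/[CH:3]=[C:6](\C(=O)C(F)(F)F)[CH:5]=[CH2:1].O=[C:9]=[O:4]`

`CC(C)C[C:6]1=[CH:5][CH2:1][C:9](=O)[O:4][C@H:3]1C>>CC(C)C/[C:6]([CH:5]=[CH2:1])=[CH:3]\C.O=[C:9]=[O:4]`

As drawn, from left to right, either reaction is a retro-hetero-Diels-Alder loss of carbon dioxide from a 3,6-dihydro-2-pyranone to a diene.

What stays the same in the trifluoroacetyl member and the isobutyl member is the core of the reactant: a six-membered ring that holds one oxygen atom, a ring carbonyl group and one carbon-carbon double bond. Around the ring the labels run C3, O4, C9, C1, C5, C6 and back to C3. C3 carries the methyl group, C9 the carbonyl oxygen, and C5-C6 is the ring double bond. No new bond forms between atoms that were apart; two bonds break in each reaction, C1-C9 and C3-O4. C1-C5 and C6-C3 each rise to a double bond, O4-C9 rises to a double bond, and C5-C6 drops to a single bond. The one group that is changed stands on C6: a trifluoroacetyl group in the trifluoroacetyl member, an isobutyl group in the isobutyl member. It therefore sits directly on a reacting atom, one that neither gains nor loses a neighbour but has both its ring bonds change order, and C6 is bonded to C3, which loses O4. The products are carbon dioxide, made up of C9, O4 and the carbonyl oxygen, and an open-chain diene with its double bonds at C1-C5 and C6-C3, still bearing the changed group on C6 and the methyl group on C3.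

No structure is optimised anew for either level: the geometries are those of B3LYP-D3(BJ)/def2-SVP; gaps of 1.0 kcal/mol or less are left uncalled; both members' barriers are counted from the reactant at its lowest located minimum; the numbers compared are electronic energies in the gas phase.

At B3LYP/def2-SVP the calculation gives 38.6 kcal/mol for the trifluoroacetyl member and 37.3 kcal/mol for the isobutyl member: the two lie 1.3 kcal/mol apart, and the isobutyl member has the lower barrier.

At B3LYP-D3(BJ)/def2-SVP the barrier is 38.1 kcal/mol for the trifluoroacetyl member and 35.8 kcal/mol for the isobutyl member; between the two lies a gap of 2.3 kcal/mol, the isobutyl member being the lower.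

Going from B3LYP/def2-SVP to B3LYP-D3(BJ)/def2-SVP, the barrier of the trifluoroacetyl member moves by -0.5 kcal/mol, that of the isobutyl member by -1.5 kcal/mol; the gap, the isobutyl member's barrier less the trifluoroacetyl member's, goes from -1.3 kcal/mol to -2.3 kcal/mol: a move of 1.0 kcal/mol.

Over 387 counted pairs, made of 306 reactions of this class, the median size of a barrier's move is 0.9 kcal/mol, that of a gap's move 0.4 kcal/mol; 1.0 kcal/mol or less holds for eight of ten gaps; counted over the 253 pairs whose gap is called at B3LYP/def2-SVP: the same order at B3LYP-D3(BJ)/def2-SVP in 236, the other order in none, too close to call in 17; this pair is one of those counted.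

For a further pair of this class, carry the gap over from B3LYP/def2-SVP to B3LYP-D3(BJ)/def2-SVP unchanged and allow 1.0 kcal/mol, which covers eight cases of ten; a barrier by itself moves by 0.9 kcal/mol in the median, at least twice as far as a gap (0.4 kcal/mol); what is counted is how the change of level carries through a pair, not the error of either level.

This pair's own move of the gap, 1.0 kcal/mol, lies within the 1.0 kcal/mol of eight in ten; and the order stands: the lower barrier is the isobutyl member's at B3LYP/def2-SVP and at B3LYP-D3(BJ)/def2-SVP.

How often such an estimate holds was counted on some computed cases of the class; for further cases it may hold less often.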